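`Brc1ccc([CH2:5][OH:3])cc1.[CH2:7]=[O:1]>>Brc1ccc([CH:5]=[O:3])cc1.[OH:1][CH3:7]`

`Brc1ccc([CH2:5][OH:3])cc1.CC(C)[CH:7]=[O:1]>>Brc1ccc([CH:5]=[O:3])cc1.CC(C)[CH2:7][OH:1]`

Read from left to right, both reactions drawn here are of one class: each is an uncatalysed transfer of two hydrogens from an alcohol to a carbonyl group.

What stays the same in both reactions is the alcohol, para-bromobenzyl alcohol: a benzene ring with bromine on one carbon and, straight across the ring, the benzylic carbon C5, which carries the hydrogen H5 and the hydroxyl oxygen O3 with its hydrogen H3. The partner is an aldehyde, its carbonyl group made of C7 double-bonded to O1. In the hydrogen member that aldehyde is formaldehyde; in the isopropyl member it is isobutyraldehyde. Two bonds form and two break, alike in both members. H5 passes from C5 to C7: H5-C5 breaks and H5-C7 forms. H3 passes from O3 to O1: O3-H3 breaks and H3-O1 forms. C5-O3 rises to a double bond and C7-O1 drops to a single bond. The one group that is changed sits on C7, a reacting atom that gains a bond to the former H5: the hydrogen member has a hydrogen in that place, the isopropyl member an isopropyl group. In both members the alcohol ends up as para-bromobenzaldehyde. The aldehyde ends up as methanol in the hydrogen member and as isobutanol in the isopropyl member.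

The barriers are told in electronic energy, in the gas phase; the geometries come from B3LYP-D3(BJ)/def2-SVP for both levels; gaps of 1.0 kcal/mol or less are left uncalled; the zero of both barriers is the separated molecules.

The hydrogen member comes to a barrier of 18.6 kcal/mol at B3LYP/def2-SVP, the isopropyl member to one of 23.2 kcal/mol, a gap of 4.6 kcal/mol with the hydrogen member as the lower.

The barriers at B3LYP-D3(BJ)/def2-SVP are 15.1 kcal/mol for the hydrogen member and 16.3 kcal/mol for the isopropyl member, a gap of 1.2 kcal/mol with the hydrogen member as the lower.

The hydrogen member's barrier moves by -3.5 kcal/mol from B3LYP/def2-SVP to B3LYP-D3(BJ)/def2-SVP, the isopropyl member's by -6.9 kcal/mol; with its sign, as the isopropyl member's barrier less the hydrogen member's, the gap reads +4.6 kcal/mol and then +1.2 kcal/mol: a move of 3.4 kcal/mol.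

Over 250 counted pairs, made of 226 reactions of this class, 5.2 kcal/mol is the median size of a barrier's move and 0.6 kcal/mol that of a gap's; eight of ten gaps move by 1.2 kcal/mol or less; among the 144 pairs with a called gap at B3LYP/def2-SVP the order is the same at B3LYP-D3(BJ)/def2-SVP for 111, the other way round for none and too close to call for 33; the count holds this pair too.

Turning to a further pair of the class, carry the gap over from B3LYP/def2-SVP to B3LYP-D3(BJ)/def2-SVP unchanged and allow 1.2 kcal/mol, which covers eight cases of ten; a barrier by itself moves by 5.2 kcal/mol in the median, at least twice as far as a gap (0.6 kcal/mol); these numbers leave aside how near either level comes to the truth.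

Worked on this pair: a move of 3.4 kcal/mol, beyond the 1.2 kcal/mol that eight of ten keep; the order of the two holds, with the hydrogen member the lower at B3LYP/def2-SVP as at B3LYP-D3(BJ)/def2-SVP.

How often such an estimate holds was counted on some computed cases of the class; for further cases it may hold less often.

On the same geometries the more reliable ωB97M-V/def2-TZVP gives barriers of 24.4 kcal/mol for the hydrogen member and 25.4 kcal/mol for the isopropyl member.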